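`[CH:3]#[N+:6][CH2-:2].COC[C:1]#[N:8]>>COC[C:1]1=[N:8][CH2:2][N:6]=[CH:3]1`

`CC[C:3]#[N+:6][CH2-:2].COC[C:1]#[N:8]>>CC[C:3]1=[N:6][CH2:2][N:8]=[C:1]1COC`

The two reactions shown share their class: either one, taken from left to right as drawn, is a 1,3-dipolar cycloaddition of a nitrile ylide to a cyano group.

The two ylides differ at one spot: C3 carries a hydrogen atom in the hydrogen member and an ethyl group in the ethyl member. On the left-hand side, each member has two separate molecules, the nitrile ylide and methoxyacetonitrile. The ylide is a chain of C3, N6 and C2, with a triple bond at N6, a formal plus charge on N6 and a formal minus charge on the methylene carbon C2. The nitrile has its triple bond in C1-N8, and C1 bears a methoxymethyl group. On the right-hand side, each member has one neutral molecule, a five-membered ring. The ring runs C1, N8, C2, N6, C3 and back to C1. Two new bonds close it: C3-C1 and C2-N8. C1-N8 is a triple bond on the left-hand side and a double bond on the right-hand side, and the triple bond at N6 likewise becomes a double bond. The formal charges are gone. The changed group stands directly on C3, an atom whose bonds change, on both sides of each reaction; in the ring, that carbon is the neighbour of C1 and N6.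

The structures of reactants and products were optimised once, at B3LYP-D3(BJ)/def2-SVP, and their harmonic frequencies come from that level too; what is compared throughout is the reaction energy at B3LYP-D3(BJ)/def2-SVP in the gas phase; two reaction energies within 1.0 kcal/mol of each other are too close to call; otherwise the more negative one is named as the lower; both reaction energies are defined alike: the difference between the separate, relaxed molecules of the two sides, with the left-hand side subtracted; in the zero-point-corrected energy each molecule's electronic energy is raised by the zero-point energy of its harmonic vibrations.

The reaction energies in electronic energy are -62.7 kcal/mol (the hydrogen member) and -64.5 kcal/mol (the ethyl member), so that the ethyl member lies 1.8 kcal/mol lower.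

In the zero-point-corrected energy the hydrogen member shows a reaction energy of -56.8 kcal/mol, the ethyl member one of -59.4 kcal/mol; the difference comes to 2.6 kcal/mol, and the lower value belongs to the ethyl member.

The difference, the ethyl member's reaction energy less the hydrogen member's, is itself a reaction energy: that of a formal exchange, the ethyl member's reaction run forwards and the hydrogen member's run backwards.

The step from electronic energy to the zero-point-corrected energy changes the reaction energy of the hydrogen member by +5.9 kcal/mol and that of the ethyl member by +5.1 kcal/mol; that takes the difference from -1.8 kcal/mol to -2.6 kcal/mol: a change of 0.8 kcal/mol.

From 30 reactions of this class 38 pairs were formed and counted: a pair's difference changes by a median of 0.2 kcal/mol, against 5.5 kcal/mol for a reaction energy alone, both as sizes; in eight pairs out of ten the change is 0.5 kcal/mol or less; of 27 pairs with a lower member in electronic energy, that member is still the lower in the zero-point-corrected energy in 26, the other one in none, and the call is too close in 1; this pair is part of that count.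

For a pair of the class that was not counted, the difference in electronic energy is kept as the estimate in the zero-point-corrected energy, with 0.5 kcal/mol either way covering eight cases out of ten; in 26 of the 27 ranked pairs the lower member stays the same; single reaction energies are shifted at least twice as much, 5.5 kcal/mol against 0.2 kcal/mol in the median; the counts compare one setting with the other and give no verdict on the harmonic treatment.

Held against that rule, this pair's difference changes by 0.8 kcal/mol, outside the rule's 0.5 kcal/mol; in electronic energy as in the zero-point-corrected energy, the lower reaction energy belongs to the ethyl member.

How often such an estimate holds was counted on some computed cases of the class; for further cases it may hold less often.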